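As drawn in `C/[C:6](=[CH:1]/[C:7](C(F)(F)F)=[O:2])[O:8][C:4](=O)c1cccc([N+](=O)[O-])c1>>C[C:6](/[CH:1]=[C:7](/C(F)(F)F)[O:2][C:4](=O)c1cccc([N+](=O)[O-])c1)=[O:8]`, a methyl group sits on C6 and a trifluoromethyl group on C7, the two ends of a three-carbon chain whose middle atom, C1, bears one hydrogen. As drawn, from left to right, this step is a 1,5-shift of an acyl group between the two oxygens of an enol ester of a 1,3-dicarbonyl compound. In the reactant, C6 carries O8 and is joined to C1 by a double bond, while C7 carries O2 as a ketone oxygen. O2 is doubly bonded to C7 and has no other partner, whereas O8 is singly bonded to both C6 and C4. C4 is the carbonyl carbon of the ester group, and it bears a benzene ring with a nitro group meta to the point of attachment. That ring and its nitro group, the carbonyl oxygen on C4, the methyl group and the trifluoromethyl group appear on both sides of the drawn reaction with their bonds unchanged. Reactant and product are isomers. At C4, one bond to oxygen is exchanged for another: O2-C4 forms and O8-C4 breaks. C4 keeps its carbonyl oxygen and its ring. In the same step, C7-C1 rises to a double bond and C6-O8 rises to a double bond, while O2-C7 drops to a single bond and C1-C6 drops to a single bond. What is new in the product, `C[C:6](=[O:8])/[CH:1]=[C:7](\[O:2][C:4](=O)c1cccc([N+](=O)[O-])c1)C(F)(F)F`, is the ester link at O2, which places the enol ester on the trifluoromethyl side of the chain and leaves a methyl ketone at C6. B3LYP-D3(BJ)/def2-SVP, gas phase, for energies, geometries and harmonic frequencies alike; in this class one molecule passes through the saddle point, and both barriers count from the reactant at its lowest located minimum. Zero-point energy is what a molecule's vibrations keep at absolute zero; a barrier takes in its change from starting point to saddle point. 15.7 kcal/mol in electronic energy, 14.8 kcal/mol with zero-point energy: a correction of -0.9 kcal/mol. In the 213 reactions counted for this class the median correction is -0.5 kcal/mol, four in five from -0.9 kcal/mol to -0.3 kcal/mol. For a further reaction of the class: its electronic barrier less 0.5 kcal/mol, margin 0.4 kcal/mol: enough in at least four of five counted reactions. What the median correction gives here, 15.2 kcal/mol, misses the computed 14.8 kcal/mol by 0.4 kcal/mol: inside the margin.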